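The bonds that have to be made and broken in `C=[C:8]=[CH2:5].C[CH2:6][CH3:7]>>C=[CH:8][CH3:5].C[CH:6]=[CH2:7]` lie between the named atoms C5, C8, C6, C7, H7 and H6. The steps classed with this one are steps that start from two molecules, taken from a public data set and computed anew; they share one pattern of bonds with it: two carbon-hydrogen bonds form, two carbon-hydrogen bonds break, a carbon-carbon single bond becomes a double bond and a carbon-carbon double bond becomes a single bond. For the class it counts which bonds change and which of them share an atom, nothing else in the molecules; no member has more than 10 non-hydrogen atoms.

C5-H7 forms and C7-H7 breaks, which hands H7 from propane to allene. C8-H6 forms and C6-H6 breaks, which hands H6 across in the same step. Allene is a three-carbon chain with two adjacent double bonds: C8 is its central carbon and bears no hydrogen, C5 is a terminal methylene, and an unlabelled methylene is the other end. Propane is a saturated three-carbon chain: C6 is its central carbon, bearing H6, one further hydrogen and an unlabelled methyl group, and C7 is a terminal methyl carbon bearing H7 and two further hydrogens. C5-C8 drops to a single bond, and C6-C7 rises to a double bond. At the saddle point the reacting atoms C5, C8, H6, C6, C7 and H7 form a ring of six atoms. The products are two molecules of propene: in one, C5 is a methyl carbon bearing the former H7 and C8 bears the former H6; in the other, C6 and C7 carry the new double bond.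

Measured from the separated molecules, the two barriers share one level, B3LYP-D3(BJ)/def2-SVP in the gas phase, which also gave geometries and harmonic frequencies; in this class two molecules meet at the saddle point. The zero-point energy is the vibrational energy left at absolute zero; the saddle point's share less the starting point's is added to the electronic barrier. This step has an electronic barrier of 41.9 kcal/mol; with zero-point energy it stands at 39.2 kcal/mol: a correction of -2.7 kcal/mol. 74 of this class's steps give a median correction of -3.3 kcal/mol; their middle four fifths span -4.0 kcal/mol to -2.7 kcal/mol; the step told here lies at the upper end of that range. With only the electronic barrier of a further step in hand: take off 3.3 kcal/mol, keep 0.7 kcal/mol as margin; at least four of five counted steps lay inside. Checked on this step itself: 38.6 kcal/mol from the rule, 39.2 kcal/mol from the calculation, a distance of 0.6 kcal/mol, inside the margin. On the same geometries the more reliable ωB97M-V/def2-TZVP gives this step an electronic barrier of 50.9 kcal/mol.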